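`[BH3-:1][NH3+:3].CC(C)[C:4](C)=[O:7]>>[BH2:1][NH2:3].CC(C)[C@@H:4](C)[OH:7]`

`[BH3-:1][NH3+:3].C[C:4](C(F)(F)F)=[O:7]>>[BH2:1][NH2:3].C[C@@H:4](C(F)(F)F)[OH:7]`

The pair shown is made of two reactions of a single class: from left to right as drawn, a transfer of two hydrogens from an amine borane to a carbonyl group each time.

The isopropyl member and the trifluoromethyl member share the amine borane on the left-hand side, with B1 bonded to H1 and N3 bonded to H3, and each pairs it with a ketone whose carbonyl group joins C4 and O7. On the right-hand side of each stand an alcohol and the boron-nitrogen compound that has given up H3 and H1. The B1-H1 and H3-N3 bonds are gone. The alcohol has two new bonds, H1-C4 and H3-O7, and C4-O7 drops to a single bond. The one group that is changed stands on C4: an isopropyl group in the isopropyl member, a trifluoromethyl group in the trifluoromethyl member. C4 is one of the atoms whose bonds change, and the group is attached directly to it on both sides: on the carbonyl carbon at the left, on the alcohol carbon at the right.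

Lower means further towards the negative; at 1.0 kcal/mol or less apart, two reaction energies are too close to call; the four reaction energies are electronic energies, computed at B3LYP-D3(BJ)/def2-SVP; structures are not part of the comparison: reactants and products are the gas-phase ones in both media; either member's reaction energy is a difference between the separate, relaxed molecules of the two sides: right-hand side less left-hand side.

The isopropyl member has a reaction energy of -17.8 kcal/mol in the gas phase, the trifluoromethyl member one of -27.1 kcal/mol: a difference of 9.3 kcal/mol, and the trifluoromethyl member lies lower.

For the reaction energy in a conductor-like polarizable continuum model of toluene the calculation returns -11.5 kcal/mol for the isopropyl member and -21.4 kcal/mol for the trifluoromethyl member; the trifluoromethyl member's reaction energy is the lower of the two, by 9.9 kcal/mol.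

The difference, the trifluoromethyl member's reaction energy less the isopropyl member's, is itself a reaction energy: that of a formal exchange, the trifluoromethyl member's reaction run forwards and the isopropyl member's run backwards.

Between the gas phase and the conductor-like model of toluene the shifts in reaction energy are +6.3 kcal/mol for the isopropyl member, +5.7 kcal/mol for the trifluoromethyl member; the difference between the two changes by 0.6 kcal/mol, from -9.3 kcal/mol to -9.9 kcal/mol.

Within the class (271 counted pairs from 249 reactions), signs aside, the median is 5.8 kcal/mol for a reaction energy's shift and 0.4 kcal/mol for a difference's change, and 0.7 kcal/mol bounds the change in eight pairs out of ten; ranking is possible in the gas phase for 198 pairs: in the conductor-like model of toluene the ranking comes out the same in 190, opposite in none, too close to call in 8; this pair is part of that count.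

For a pair of the class that was not counted, carry the difference in the gas phase over unchanged; eight times out of ten the difference in the conductor-like model of toluene lies within 0.7 kcal/mol of that; the lower member stays the lower in 190 of 198 pairs that can be ranked; for a single reaction energy the median shift is 5.8 kcal/mol, two times the difference's 0.4 kcal/mol or more; the accuracy of the continuum model is not what these counts test.

This pair: a change of 0.6 kcal/mol in the difference, within the 0.7 kcal/mol that covers eight pairs in ten; and the trifluoromethyl member keeps the lower reaction energy from the gas phase to the conductor-like model of toluene.

How often such an estimate holds was counted on some computed cases of the class; for further cases it may hold less often.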